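`C[C:2](C)=[O+:1][O-:6].Fc1cc(F)cc(C[OH:7])c1`

C2-O7 and O6-H7 have to be made and O7-H7 has to be broken in this reaction: `C[C:2](C)=[O+:1][O-:6].Fc1cc(F)cc(C[OH:7])c1>>C[C:2](C)([O:1][OH:6])[O:7]Cc1cc(F)cc(F)c1`.

The step drawn here, read from left to right, is an addition of the O-H bond of a single water or alcohol molecule across a carbonyl oxide, computed in the gas phase.

On the left stands the carbonyl oxide `C[C:2](C)=[O+:1][O-:6]`. Its C2 carries two methyl groups and a double bond to O1. O1 bears a formal positive charge and is joined by a single bond to O6, which bears a formal negative charge and has no other neighbour. The partner is the benzyl alcohol `[OH:7]Cc1cc(F)cc(F)c1`, a benzene ring with two fluorines, each meta to the ring carbon that holds the methylene group. O7 sits on that methylene carbon and carries H7.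

On the right stands one molecule, `C[C:2](C)([O:1][OH:6])[O:7]Cc1cc(F)cc(F)c1`, an alkoxy hydroperoxide. O7 takes C2 as its new neighbour through the new bond C2-O7. H7 passes from O7 to O6, which makes O6-H7 the other new bond, and O7-H7 is lost. C2-O1 drops to a single bond. C2 has four neighbours on the product side, all through single bonds: two methyl carbons, O1 and O7. O1 and O6 carry no formal charge in this molecule. O1 stands between C2 and O6, and O6 ends the chain with the former H7, which gives the hydroperoxide group. O7 links C2 to the methylene carbon as an ether oxygen.

The two levels differ in how the energy is computed, not in the structures: the geometries are those of B3LYP-D3(BJ)/def2-SVP; each reaction energy is taken between the separate, relaxed molecules of the two sides; the energies are electronic, in the gas phase. This step's reaction energy reads -44.4 kcal/mol at M06-2X/def2-TZVP and -43.6 kcal/mol at ωB97M-V/def2-TZVP, a shift of +0.8 kcal/mol. In this class, with 95 steps counted, the shift has a median of +1.6 kcal/mol, eight of ten from +0.5 kcal/mol to +2.2 kcal/mol; this step is among those counted and lies inside that span. For a further step of this class, the class's rule gives that step's reaction energy at ωB97M-V/def2-TZVP as the one at M06-2X/def2-TZVP plus 1.6 kcal/mol, usually to within 1.1 kcal/mol (how far that span reaches from its median); that margin is on the change of level alone. This step by the rule: -44.4 kcal/mol plus 1.6 kcal/mol comes to -42.8 kcal/mol; at ωB97M-V/def2-TZVP the calculation gives -43.6 kcal/mol, a gap of 0.8 kcal/mol, inside the margin.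

How often such an estimate holds was counted on some computed cases of the class; for further cases it may hold less often.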